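`c1ccc([N-:8][N+:3]#[CH:2])cc1.C[C:1]#[C:4]C(F)(F)F`

The question is which quantity changes from member to member along with the barrier when the group on C4 of the triple-bonded partner is varied.

The bonds change in a ring of five atoms, taken in order C2, N3, N8, C1, C4, as in the reaction of the trifluoromethyl member, `c1ccc([N-:8][N+:3]#[CH:2])cc1.C[C:1]#[C:4]C(F)(F)F>>C[c:1]1[n:8](-c2ccccc2)[n:3][cH:2][c:4]1C(F)(F)F`. Two new bonds close the ring, C2-C4 and N8-C1, and no bond breaks as drawn. C2-N3 is drawn triple in `[CH:2]#[N+:3][N-:8]c1ccccc1`, C4-C1 is drawn triple in `C[C:1]#[C:4]C(F)(F)F`, and both stand as ring bonds in `C[c:1]1[c:4](C(F)(F)F)[cH:2][n:3][n:8]1-c1ccccc1`. N8 keeps its phenyl group, C1 its methyl group and C2 its hydrogen.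

The molecule `[CH:2]#[N+:3][N-:8]c1ccccc1` is the same in all four members, and C1 bears a methyl group in all four. Only the group on C4 differs. The varied group sits directly on the ring of reacting atoms. The partners are `C[C:1]#[C:4]C(F)(F)F` with the trifluoromethyl group, `C[C:1]#[C:4]SC` with the methylthio group, `C[C:1]#[C:4]CO` with the hydroxymethyl group and `C[C:1]#[C:4]Br` with the bromo group. By the atom bound to C4 they fall into three groups: carbon in the trifluoromethyl and hydroxymethyl members, sulfur in the methylthio member, bromine in the bromo member. The ring at the transition state has five atoms in every member, and in each one C2 takes up the bond to C4 and N8 the bond to C1.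

How high is the climb to the transition state? For the energies, the level is ωB97M-V/def2-TZVP//B3LYP-D3(BJ)/def2-SVP in the gas phase, the energies are given in electronic energy and a barrier is counted from the separated molecules, unless something else is named. The calculation finds that the barrier in electronic energy above the separated molecules at ωB97M-V/def2-TZVP//B3LYP-D3(BJ)/def2-SVP in the gas phase for the methylthio member, 7.9 kcal/mol, is higher than that for the trifluoromethyl member, 4.8 kcal/mol. For the other pair, the barrier in electronic energy above the separated molecules at ωB97M-V/def2-TZVP//B3LYP-D3(BJ)/def2-SVP in the gas phase for the hydroxymethyl member, 8.5 kcal/mol, and that for the bromo member, 9.2 kcal/mol, are about the same. The barriers cover a range of 4.4 kcal/mol between the lowest and the highest value of the barrier in electronic energy above the separated molecules at ωB97M-V/def2-TZVP//B3LYP-D3(BJ)/def2-SVP in the gas phase in the series. Beside it stands a range of 4.2 kcal/mol between the lowest and the highest value of the barrier in electronic energy above the separated molecules at B3LYP-D3(BJ)/def2-SVP in the gas phase in the series.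

Start with the energy of the whole reaction, from the separate reactants to the product ring. In rising order of the reaction energy in electronic energy between the separate, relaxed molecules of the two sides at ωB97M-V/def2-TZVP//B3LYP-D3(BJ)/def2-SVP in the gas phase: the trifluoromethyl member, -114.0 kcal/mol, and the bromo member, -113.1 kcal/mol, about the same; the hydroxymethyl member, -108.8 kcal/mol, and the methylthio member, -108.3 kcal/mol, about the same. Does the reaction energy go along with the barrier here? Among the four members, in two of the three pairs that differ in both, the lower barrier in electronic energy above the separated molecules at ωB97M-V/def2-TZVP//B3LYP-D3(BJ)/def2-SVP in the gas phase goes with the lower reaction energy between the separate, relaxed molecules of the two sides, in the other one with the higher: the two do not go one way together; in one further pair the barrier differs though the reaction energy does not.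

Next come the structures at the saddle point. For these structures, the bond orders are of Wiberg's kind, in the IAO basis and the charges are IAO charges, at B3LYP-D3(BJ)/def2-SVP. The transition state is early in all four members. How far apart are the atoms of the two new bonds there? The optimised structures have 2.29 Å for C2-C4 and 2.58 Å for N8-C1 at the transition state of the trifluoromethyl member, and 2.29 Å for C2-C4 and 2.54 Å for N8-C1 at the transition state of the methylthio member. The remaining pair has 2.27 Å for C2-C4 and 2.57 Å for N8-C1 at the transition state of the hydroxymethyl member, and 2.28 Å for C2-C4 and 2.65 Å for N8-C1 at the transition state of the bromo member. Does the N8-C1 distance go along with the barrier here? Among the four members, in two of the three pairs that differ in both, the lower barrier in electronic energy above the separated molecules at ωB97M-V/def2-TZVP//B3LYP-D3(BJ)/def2-SVP in the gas phase goes with the shorter N8-C1 distance at the transition state, in the other one with the longer: the two do not go one way together; in one further pair the barrier differs though that distance does not.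

Turning to the carbon that bears the methyl group, in rising order of the charge on C1 at the transition state: the methylthio member, -0.04 e, and the hydroxymethyl member, -0.03 e, and the bromo member, -0.02 e, about the same; the trifluoromethyl member, 0.03 e. The carbon with the varied group comes next, with a charge of -0.16 e on C4 at the transition state of the trifluoromethyl member and a charge of -0.24 e on C4 at the transition state of the methylthio member. The remaining members have a charge of -0.11 e on C4 at the transition state of the hydroxymethyl member and a charge of -0.22 e on C4 at the transition state of the bromo member.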